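Which bonds change in this step, and between which named atoms? The reactant `CC(=O)[C:5]([CH-:8][N+:7]#[C:1]C)=[C:2](C)[CH3:9]` carries a methyl group on C1, an acetyl group on C5 and two methyl groups on C2, one of which has C9 as its carbon and H9 among its hydrogens; the product is `CC(=O)/[C:5](=[CH:8]/[N:7]=[CH:1]/C)[C:2](C)=[CH2:9]`.

As drawn, from left to right, this step is a [1,6] shift of hydrogen from a methyl group, cis to the dipole on the far carbon of the vinyl group, to the nitrile carbon of a C-vinyl nitrile ylide, giving a 2-azatriene.

In the reactant, C8 bears the formal negative charge and N7 the formal positive charge, with N7 triply bonded to C1. C8 stands between C5 and N7, and C5 is doubly bonded to C2, which gives the chain C9, C2, C5, C8, N7, C1 from the carbon that gives up H9 to the carbon that receives it. H9 passes from C9 to C1: H9-C9 breaks and H9-C1 forms. In the product, C1 bears the former H9 beside its methyl group and is doubly bonded to N7, and the molecule carries no formal charge. C9 is now a methylene end, as C9-C2 rises to a double bond. C2-C5 drops to a single bond. C5-C8 rises to a double bond.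

Every barrier is taken from the reactant at its lowest located minimum; every barrier here is an electronic energy at B3LYP-D3(BJ)/def2-SVP; a solvent model enters by single points alone, on the geometries optimised in the gas phase. From a conductor-like polarizable continuum model of acetonitrile to the SMD (solvation model based on density) continuum model of acetonitrile this step's barrier goes from 9.1 kcal/mol to 9.7 kcal/mol: a change of +0.6 kcal/mol. Among the steps counted for the class, 166 in all, the median shift of the barrier is +0.6 kcal/mol; eight of ten lie between +0.5 kcal/mol and +0.8 kcal/mol; this step does not belong to those counted and lies within that span. Should a further step of the class come up, add 0.6 kcal/mol to its barrier in the conductor-like model of acetonitrile to estimate the one in the SMD model of acetonitrile, the margin being 0.2 kcal/mol, the span's greatest distance from the median; the margin takes up the spread of the shift: how near a continuum model comes to a real solvent is another matter. For the step at hand, 9.1 kcal/mol plus 0.6 kcal/mol gives 9.7 kcal/mol, the very value computed in the SMD model of acetonitrile, to the tenth; with nothing added the gap would be 0.6 kcal/mol.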